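`O=[N+]([O-])c1cccc([C:2]#[CH:4])c1.Cl[B:3](Cl)[Cl:7]`

Start with the alkyne. C4 is the terminal carbon and carries one hydrogen. C2, its neighbour across the triple bond, carries the benzene ring, and that ring has a nitro group meta to the alkyne. In the other partner B3 is bonded to three chlorines, and Cl7 is one of them. The reaction as drawn is `O=[N+]([O-])c1cccc([C:2]#[CH:4])c1.Cl[B:3](Cl)[Cl:7]>>O=[N+]([O-])c1cccc(/[C:2](=[CH:4]/[Cl:7])[B:3](Cl)Cl)c1`. The step drawn here, read from left to right, is a haloboration of an alkyne, boron and the halogen adding to one side over four centres.

Now compare the two sides. In the product B3 is bonded to C2 and keeps two chlorines, while Cl7 has moved over to C4, which still has its hydrogen. C2-B3 forms, C4-Cl7 forms and B3-Cl7 breaks. The carbon-carbon triple bond ends as a double bond.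

How high is the saddle point between these two sides? From what starting point is that height counted? Does the number change when the same geometries go to another level, or when a solvent model comes in? And where does the step end?

A number needs a convention. Here the level is ωB97M-V/def2-TZVP//B3LYP-D3(BJ)/def2-SVP in the gas phase, energies are told in electronic energy and a barrier is measured from the separated molecules, save where something else is named. In the calculation, the climb to the saddle point comes out as a 20.3 kcal/mol barrier at ωB97M-V/def2-TZVP//B3LYP-D3(BJ)/def2-SVP in the gas phase, in electronic energy, above the separated molecules. There is a second starting point: the complex of the two partners, a minimum at the reactant end of the path. The same saddle point also carries a 24.7 kcal/mol barrier at ωB97M-V/def2-TZVP//B3LYP-D3(BJ)/def2-SVP in the gas phase, in electronic energy, above the complex of the two partners.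

The distance between the two zeros can also be read at the level of the geometries. Counted from the complex of the two partners the barrier in electronic energy at B3LYP-D3(BJ)/def2-SVP in the gas phase is 6.6 kcal/mol higher than counted from the separated molecules. The depth of the complex is no sharp number here: in a double-zeta basis close partners borrow each other's basis functions, and that lowers both the complex and the transition state by a few kcal/mol against the separated molecules.

Next, keep the geometries and change only the method and basis set used for the energy. The barrier in electronic energy above the separated molecules in the gas phase, always with the saddle point and the minima on both sides as optimised at B3LYP-D3(BJ)/def2-SVP, comes to 16.5 kcal/mol at B3LYP-D3(BJ)/def2-SVP, 20.6 kcal/mol at B3LYP-D3(BJ)/def2-TZVP, 21.2 kcal/mol at M06-2X/6-311+G(d,p), 19.0 kcal/mol at ωB97X-D/def2-SVP and 20.3 kcal/mol at ωB97M-V/def2-TZVP. Set against the geometry's own level, going from B3LYP-D3(BJ)/def2-SVP to B3LYP-D3(BJ)/def2-TZVP//B3LYP-D3(BJ)/def2-SVP, in electronic energy in the gas phase, raises the barrier, counted from the separated molecules, by 4.1 kcal/mol. With the same reference, going from B3LYP-D3(BJ)/def2-SVP to M06-2X/6-311+G(d,p)//B3LYP-D3(BJ)/def2-SVP, in electronic energy in the gas phase, raises the barrier, counted from the separated molecules, by 4.7 kcal/mol. Once again from that reference, going from B3LYP-D3(BJ)/def2-SVP to ωB97X-D/def2-SVP//B3LYP-D3(BJ)/def2-SVP, in electronic energy in the gas phase, raises the barrier, counted from the separated molecules, by 2.5 kcal/mol.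

Solvent comes in last, with three comparisons at the geometry's own level. In the first, at B3LYP-D3(BJ)/def2-SVP, in electronic energy, a conductor-like polarizable continuum model of acetonitrile in place of the gas phase lowers the barrier, counted from the separated molecules, by 3.2 kcal/mol. In the second, at B3LYP-D3(BJ)/def2-SVP, in electronic energy, the SMD (solvation model based on density) continuum model of acetonitrile in place of the gas phase lowers the barrier, counted from the separated molecules, by 3.4 kcal/mol. In the third, at B3LYP-D3(BJ)/def2-SVP, in electronic energy, a conductor-like polarizable continuum model of toluene in place of the gas phase lowers the barrier, counted from the separated molecules, by 1.7 kcal/mol.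

That leaves the far end of the path. The step shows a -11.6 kcal/mol reaction energy at B3LYP-D3(BJ)/def2-SVP in the gas phase, in electronic energy, between the minima at the two ends of the path. The path has a -10.6 kcal/mol reaction energy at ωB97M-V/def2-TZVP//B3LYP-D3(BJ)/def2-SVP in the gas phase, in electronic energy, between the minima at the two ends of the path.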